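Let us put the two molecules on the board. The diene `FC(F)(F)[C:3]([CH:1]=[CH2:7])=[CH2:9]` carries its trifluoromethyl group on C3. C3 also holds the methylene end C9, and its neighbour C1 holds the other methylene end, C7. The aldehyde `N#Cc1cccc([CH:8]=[O:6])c1` has C8 double-bonded to O6, and C8 bears a benzene ring with a cyano group on it. So C9 is a direct neighbour of C3, and C7 is reached from C3 through C1.

Each end of the diene can meet either end of the carbonyl, and that is our fork. We write one way of joining as `FC(F)(F)[C:3]([CH:1]=[CH2:7])=[CH2:9].N#Cc1cccc([CH:8]=[O:6])c1>>N#Cc1cccc([C@@H:8]2[CH2:7][CH:1]=[C:3](C(F)(F)F)[CH2:9][O:6]2)c1`. There C7-C8 and C9-O6 form, and we call this the para way. The other way of joining is `FC(F)(F)[C:3]([CH:1]=[CH2:7])=[CH2:9].N#Cc1cccc([CH:8]=[O:6])c1>>N#Cc1cccc([C@@H:8]2[CH2:9][C:3](C(F)(F)F)=[CH:1][CH2:7][O:6]2)c1`, where C9-C8 and C7-O6 form, and we call this the meta way. Either way a ring of six atoms closes, holding O6, C8 and all four diene carbons. In both products C1-C3 rises to a double bond, while C7-C1, C3-C9 and C8-O6 drop to a single bond.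

Each way of joining goes by two names, exo and endo, and so we carry four paths: exo para, endo meta, exo meta and endo para. At each transition state the reacting atoms form a ring of six atoms. How long are the new bonds at these four saddle points? How high is each barrier? Does the way of joining or the exo or endo name separate the barriers?

Let us take the saddle points in turn. We start from lengths of 2.16 Å for C7-C8 and 1.91 Å for C9-O6 at the transition state of the exo para path. Turning to the meta bonds, we find lengths of 2.11 Å for C9-C8 and 1.93 Å for C7-O6 at the transition state of the endo meta path. The other meta path shows lengths of 2.13 Å for C9-C8 and 1.95 Å for C7-O6 at the transition state of the exo meta path. Back on the para bonds, the optimised structure has lengths of 2.13 Å for C7-C8 and 1.92 Å for C9-O6 at the transition state of the endo para path.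

Now the energies. Unless something else is named, an energy here is an electronic energy at ωB97M-V/def2-TZVP on geometries from B3LYP-D3(BJ)/def2-SVP in the gas phase and a barrier is counted from the separated molecules. Across the four paths, in rising order of the barrier in electronic energy above the separated molecules at ωB97M-V/def2-TZVP//B3LYP-D3(BJ)/def2-SVP in the gas phase: the endo para path, 22.3 kcal/mol, and the endo meta path, 23.3 kcal/mol, about the same; the exo para path, 24.8 kcal/mol, and the exo meta path, 25.5 kcal/mol, about the same. Taking the two endo paths side by side, the barrier in electronic energy above the separated molecules at ωB97M-V/def2-TZVP//B3LYP-D3(BJ)/def2-SVP in the gas phase of the endo meta path and that of the endo para path lie 1.0 kcal/mol apart, which counts as about the same. The endo para path and the endo meta path lie too close to name a winner. Within the para pair, the barrier in electronic energy above the separated molecules at ωB97M-V/def2-TZVP//B3LYP-D3(BJ)/def2-SVP in the gas phase of the endo para path lies 2.5 kcal/mol below that of the exo para path. The four paths show a range of 3.2 kcal/mol between the lowest and the highest value of the barrier in electronic energy above the separated molecules at ωB97M-V/def2-TZVP//B3LYP-D3(BJ)/def2-SVP in the gas phase in the series.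

What separates these transition states? Charges are IAO charges and bond orders are Wiberg bond orders in the IAO basis, at B3LYP-D3(BJ)/def2-SVP. How far has each new bond come on the para paths? At the transition state of the exo para path, C9-O6 and C7-C8 are about equally far along, and at the transition state of the endo para path, C9-O6 and C7-C8 are about equally far along. On the meta paths, C7-O6 and C9-C8 are about equally far along at the transition state of the endo meta path, and C9-C8 and C7-O6 are about equally far along at the transition state of the exo meta path. As for the position along the path, the transition state is central in all four paths.

What of the carbonyl pair at each saddle point? We find 0.15 e on C8 at the transition state of the exo para path and -0.41 e on O6. The next pair is 0.16 e on C8 at the transition state of the endo meta path and -0.42 e on O6. Then comes 0.15 e on C8 at the transition state of the exo meta path and -0.42 e on O6. The last pair on our board is 0.16 e on C8 at the transition state of the endo para path and -0.42 e on O6.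

What about the reaction energies? In rising order of the reaction energy in electronic energy between the separate, relaxed molecules of the two sides at ωB97M-V/def2-TZVP//B3LYP-D3(BJ)/def2-SVP in the gas phase: the exo meta path, -28.5 kcal/mol, and the endo meta path, -27.8 kcal/mol, and the endo para path, -27.6 kcal/mol, and the exo para path, -27.6 kcal/mol, about the same.

The calculation carries a second set of barriers for the same four saddle points. One is a barrier of 19.7 kcal/mol in electronic energy above the separated molecules at B3LYP-D3(BJ)/def2-SVP in the gas phase on the exo para path. Next comes a barrier of 17.2 kcal/mol in electronic energy above the separated molecules at B3LYP-D3(BJ)/def2-SVP in the gas phase on the endo meta path. Then we write down a barrier of 19.6 kcal/mol in electronic energy above the separated molecules at B3LYP-D3(BJ)/def2-SVP in the gas phase on the exo meta path. The board closes with a barrier of 16.4 kcal/mol in electronic energy above the separated molecules at B3LYP-D3(BJ)/def2-SVP in the gas phase on the endo para path.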